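At the reactant end of the path, before any bond has started to change, a single molecule stands alone, and its one ring has six members. The step as drawn is `C[Si](C)(C)O[C:9]1=[C:8](Cl)[CH2:2][O:4][C:1](=O)[CH2:7]1>>C[Si](C)(C)O[C:9]([C:8](Cl)=[CH2:2])=[CH2:7].O=[C:1]=[O:4]`. As drawn, from left to right, this step is a retro-hetero-Diels-Alder loss of carbon dioxide from a 3,6-dihydro-2-pyranone to a diene. Read round the ring, the atoms are C1, O4, C2, C8, C9 and C7, and C7 is bonded to C1. C1 is the carbonyl carbon: it carries a doubly bonded oxygen outside the ring and a single bond to the ring oxygen O4. O4 is bonded by single bonds to C1 and to C2. C2 is a methylene carbon, and it stands next to C8. C8 carries a chlorine atom and is joined to C9 by the ring's one carbon-carbon double bond. C9 carries a trimethylsilyloxy group, bonded through its oxygen, and the silicon of that group bears three methyl groups. C7, the other methylene carbon of the ring, lies between C9 and C1. Two bonds break in this step: C7-C1 breaks, and C2-O4 breaks. No bond forms between atoms that are unbonded in the reactant. On one side of the ring the two breaking bonds flank O4-C1; on the other side they flank the chain C2, C8, C9, C7. Four bonds of the ring remain. The chain C7, C9, C8, C2 becomes the diene, and O4-C1 stays with the carbonyl oxygen as carbon dioxide. Within the chain the drawn bonds change their order. C7-C9 rises to a double bond. C8-C2 rises to a double bond. C9-C8 drops to a single bond. O4-C1 rises to a double bond, so C1 ends with two double bonds to oxygen, one of them the carbonyl bond it already had. The diene therefore has methylene ends at C7 and C2, each keeping its two hydrogens. Its inner carbons are C9 and C8, and they hold the groups they carried in the ring: the trimethylsilyloxy group on C9 and chlorine on C8. Neither group changes its bond to carbon in the step as drawn. The reactant has one ring, and neither product has any. Energies are electronic, at B3LYP-D3(BJ)/def2-SVP in the gas phase, counted from the minimum at the reactant end of the path; how far a bond has come means the share made of its change in Wiberg bond order between the path's two ends. 32.5 kcal/mol is the barrier, -1.0 kcal/mol the reaction energy. At the saddle point C7-C1 measures 1.67 Å (bond order 0.73) and C2-O4 measures 2.22 Å (bond order 0.26). On the mean the two breaking bonds have come 48% of their way at the saddle point; the 409 steps of its class computed alike show a median of 53%, eight of ten between 50% and 56%: this step lies under the lower end of that span. Halved at the median of their reaction energies, -0.4 kcal/mol, these steps show a median of 53% at the saddle points of the half with the lower reaction energies and of 54% in the other half: within a point of each other: in this class the two halves do not part; this step is of the half with the lower reaction energies. Its class beside two others computed alike, in the order of their median reaction energies; each gives that median and the median of how far the bonds have come at the saddle points: 145 steps of the kind a 1,3-dipolar cycloaddition of an azide to an alkyne: -66.6 kcal/mol, 22%; 142 steps of the kind a loss of carbon dioxide from a beta-lactone ([2+2] cycloreversion to an alkene): -14.7 kcal/mol, 59%; this step's own class, 409 steps: -0.4 kcal/mol, 53%. In 0 of every 100 steps of this step's class the bond that stands in C7-C1's place is further along at the saddle point than the one in C2-O4's, in 100 the other way round; in 0 the two are level or no call can be made; in this step C2-O4 is the further along. On a next step of this step's class allow for 3 points to either side of the class's median: eight of ten or more of its steps lie within that.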